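The bonds to be made and broken join the labelled atoms of `[H]/N=[C:3](\C)[C:5](=[O:4])[N:8](C)O>>[O+:4]#[C-:5].[H]/N=[C:3](\C)[N:8](C)O`. A class here gathers steps in which the same bonds change; in this step a carbon-nitrogen bond forms, a carbon-carbon bond breaks, a carbon-nitrogen bond breaks and a carbon-oxygen double bond becomes a triple bond; its fellow members are steps that start from one molecule, from a public data set, recomputed here. For the class it counts which bonds change and which of them share an atom, nothing else in the molecule; no member has more than 10 non-hydrogen atoms. The reactant is a single open-chain molecule, an amide of an imino acid. C3 is an imine carbon: it carries a double bond to an unlabelled nitrogen that bears one hydrogen, a methyl group, and a single bond to C5. C5 is the amide carbonyl carbon, double-bonded to O4 and single-bonded to C3 and N8. N8 is the amide nitrogen, and it bears a methyl group and a hydroxyl group. C5 stands between C3 and N8, and its bonds to both of these atoms are the ones that go: C5-C3 breaks and N8-C5 breaks. N8-C3 forms, a new bond that links the two former neighbours of C5 directly. C5-O4 rises to a triple bond. At the saddle point C3, C5 and N8 form a ring of three atoms, and O4 lies outside it. The step gives two molecules. One is carbon monoxide, made of C5 and O4 alone and drawn with a formal negative charge on C5 and a formal positive charge on O4. The other is an amidine in which C3 bears N8 in place of C5, beside its methyl group and its imine nitrogen. Measured from the minimum at the reactant end of the path, the two barriers share one level, B3LYP-D3(BJ)/def2-SVP, which also gave geometries and harmonic frequencies; the gas counts as ideal, 1 atm, 298.15 K; in this class one molecule passes through the saddle point. To reach a free energy of activation the electronic barrier is corrected for zero-point energy, for thermal enthalpy and, through minus the temperature times its change, for entropy. In free energy the barrier of this step reads 77.6 kcal/mol, in electronic energy 79.5 kcal/mol: they differ by the correction, -1.9 kcal/mol. Among 61 steps of this class the correction runs from -3.4 kcal/mol to -1.4 kcal/mol in four cases of five, with -2.4 kcal/mol as its median; the step told here lies inside that range. To estimate a further step of this class, take 2.4 kcal/mol off its electronic barrier and expect to be within 1.0 kcal/mol, as for at least four in five counted steps. What the median correction gives here, 77.1 kcal/mol, misses the computed 77.6 kcal/mol by 0.5 kcal/mol: inside the margin.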